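In `C[N+:3](C)([O-:4])[CH2:6][CH2:2]C(F)(F)F>>C[N:3](C)[OH:4].FC(F)(F)[CH:2]=[CH2:6]` one bond has to be made: H2-O4 forms. Two have to be broken: H2-C2 breaks, and C6-N3 breaks. As drawn, from left to right, this step is a Cope elimination. The reactant, `C[N+:3](C)([O-:4])[CH2:6][CH2:2]C(F)(F)F`, is an amine oxide: N3 bears a formal plus charge, and O4, bonded to N3 alone, a formal minus charge. Besides O4, N3 carries two methyl groups and C6. C6 is a methylene carbon bonded to N3 and C2. C2 is a methylene carbon too, and holds H2, a second hydrogen and the trifluoromethyl group. H2 passes from C2 to O4, and C2-C6 rises to a double bond. One product is `C[N:3](C)[OH:4]`, a hydroxylamine in which N3 and O4 have lost their formal charges and O4 carries the former H2. The other is the alkene `[CH2:6]=[CH:2]C(F)(F)F`, with the trifluoromethyl group on C2 and with C6 as its methylene end. Barriers are told in electronic energy, at B3LYP-D3(BJ)/def2-SVP; the zero of every barrier is the reactant at its lowest located minimum; the geometries are those optimised in the gas phase, and a solvent model enters by single-point energies on them. From the gas phase to a conductor-like polarizable continuum model of acetonitrile this step's barrier goes from 14.6 kcal/mol to 18.9 kcal/mol; that makes a shift of +4.3 kcal/mol. In the class as counted, 73 steps, eight of ten shifts lie from +2.5 kcal/mol to +5.5 kcal/mol, around a median of +4.5 kcal/mol; this step, itself counted, lies within that span. If a further step of this class is in question, its barrier in the gas phase plus 4.5 kcal/mol stands for the one in the conductor-like model of acetonitrile, plus or minus 2.0 kcal/mol (so far does the span reach from its median); the margin is on the shift alone, not on how true the continuum model is. On the present step 14.6 kcal/mol plus 4.5 kcal/mol comes out at 19.1 kcal/mol, and the calculation in the conductor-like model of acetonitrile has 18.9 kcal/mol, so that 0.2 kcal/mol lies between the two, inside the margin; the barrier in the gas phase, left as it is, lies 4.3 kcal/mol from the value computed in the conductor-like model of acetonitrile.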